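Of the bonds to be made and broken in `Clc1cccc([C:5](=[CH2:6])[N-:4][N+:3]#[C:8]c2ccccc2)c1>>Clc1cccc([C:5]2=[N:4][N:3]=[C:8](c3ccccc3)[CH2:6]2)c1`, C8-C6 forms as the one new bond and none is lost outright; as drawn, C8-N3 drops to a double bond from a triple one, C5-C6 drops to a single bond, and N4-C5 rises to a double bond. The reactant is an open chain that runs from C6 through C5, N4 and N3 to C8. C6 is a methylene end with two hydrogens, and in the reactant it is doubly bonded to C5. C5 carries a phenyl ring with a chlorine in the meta position relative to C5, and its other neighbour is N4. N4 bears the formal negative charge and is singly bonded to N3. N3 bears the formal positive charge and is triply bonded to C8. C8 carries an unsubstituted phenyl ring and has no other neighbour. Three chain atoms, C5, N4 and N3, separate C6 from C8 in the reactant. The product has no formal charges and contains a new five-membered ring with two adjacent nitrogens. In that ring C6 is now a methylene between C5 and C8.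

Of this reaction's class 34 reactions are computed by us and summarised on a card (the numbers of one class's reactions, counted together); each is, as drawn, a 1,5-electrocyclisation of an N-vinyl nitrile imine; they all start from an N-vinyl nitrile imine with phenyl on the nitrile carbon and a group on the vinyl carbon that bears nitrogen. Energies are electronic energies at ωB97M-V/def2-TZVP//B3LYP-D3(BJ)/def2-SVP in the gas phase; a barrier counts from the minimum at the reactant end of the path. Eight of ten barriers of the card lie between 11.8 kcal/mol and 14.4 kcal/mol; the median is 13.3 kcal/mol. Tried on its own members, each left out in turn, the median of the others misses the calculated barrier by 0.8 kcal/mol on the mean; 91% of these estimates lie within two kcal/mol. The estimate for this reaction is 13.3 kcal/mol: the median of the members beside it. 12.9 kcal/mol is the barrier from this reaction's own calculation. Against the card's middle eight tenths this barrier lies inside the span. The estimate came out 0.4 kcal/mol too high, a miss smaller than the card's mean error of 0.8 kcal/mol. At the saddle point, eight of ten of the card's reactions show C8-C6 at 2.39 Å to 2.45 Å; estimate 2.41 Å, calculation 2.42 Å.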